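At the reactant end of the path, before any bond has started to change, two intact molecules are present. The step as drawn is `CC[C:2](C(=O)OC)=[CH2:4].C[C:9](=[O:5])[O:7][OH:10]>>CC[C@@:2]1(C(=O)OC)[CH2:4][O:10]1.C[C:9]([OH:5])=[O:7]`. The step drawn here, read from left to right, is an epoxidation of an alkene by a peracid (the Prilezhaev reaction).

The alkene is `CC[C:2](C(=O)OC)=[CH2:4]`. Its double bond joins C2 and C4, and the two ends of that bond are unlike as drawn. C4 is a methylene end, carrying two hydrogens and no other group. C2 carries two groups: an ethyl group and a methyl ester group, whose carbonyl carbon is attached directly to C2.

The peracid is `C[C:9](=[O:5])[O:7][OH:10]`. C9 carries a methyl group, is doubly bonded to O5 and is singly bonded to O7. O7 is bonded to O10, and O10 carries H10, so the chain runs from C9 through O7 and O10 to H10.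

Reading the two sides of the reaction against each other gives the changes in bonding. O10 is the atom that passes from the peracid to the alkene. C4-O10 forms, and C2-O10 forms in the same step. O10-O7 breaks, which parts O10 from the rest of the peracid. O10-H10 breaks as well, and H10-O5 forms, which places the hydrogen on the atom drawn as the carbonyl oxygen of the peracid. C4-C2 drops to a single bond. C9-O5 drops to a single bond, and O7-C9 rises to a double bond. The two oxygens on C9 thus exchange their roles.

One product is `CC[C@@:2]1(C(=O)OC)[CH2:4][O:10]1`. This molecule contains a three-membered ring of two carbons and one oxygen. In it, C2 is bonded to C4, to O10, to the ethyl group and to the ester group, and it is drawn with a defined configuration. C4 remains a methylene carbon, now bonded to C2 and O10. The other product is `C[C:9]([OH:5])=[O:7]`, in which C9 carries the methyl group, a double bond to O7 and a single bond to O5, and O5 carries the former H10. The ethyl group, the ester group and the methyl group on C9 appear unchanged on both sides of the reaction.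

Energies are electronic, at B3LYP-D3(BJ)/def2-SVP in the gas phase, counted from the complex of the two partners; how far a bond has come means the share made of its change in Wiberg bond order between the path's two ends. The barrier comes to 22.4 kcal/mol, the reaction energy to -48.1 kcal/mol. The saddle point has C4-O10 at 1.95 Å (bond order 0.39), C2-O10 at 2.16 Å (bond order 0.25), H10-O5 at 1.61 Å (bond order 0.16), O10-H10 at 1.02 Å (bond order 0.70) and O10-O7 at 1.85 Å (bond order 0.50). On the mean the several forming and breaking bonds have come 28% of their way at the saddle point; the 120 steps of its class computed alike show a median of 28%, eight of ten between 23% and 32%: this step lies inside that span. These steps split at their median reaction energy, -52.6 kcal/mol: the more downhill half has its saddle points at a median of 27%, the other half at 29%: in this class the bonds have come less far at the saddle points of the more downhill steps; this step is of the less downhill half. Taken class by class, 87 classes computed alike: the classes' saddle points lie at a median of 27% in the third with the most downhill median reaction energies (-107.9 kcal/mol to -31.5 kcal/mol), 39% in the middle third, 51% in the third at the uphill end (-9.5 kcal/mol to +39.7 kcal/mol); this step's class, at -52.6 kcal/mol, belongs to the first third; for related steps textbooks know this direction, the more downhill the earlier the saddle point, as the Hammond postulate. In this step's class the bonds have come within 5 points of the class's median in eight of ten or more of the steps: so much to allow for on a next step of the class; less far the more downhill that next step is.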